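Let us put the step on the board as drawn: `c1c(c(F)c(-c2ccc([n+](c2)[O-])[C@@H](CCOC)n2ncc(c2)-c2n(C)nnc2)c(c1)-n1c[c:5]([Cl:6])nn1)Cl.C[NH:8]C>>c1(-c2cn(nc2)[C@H](CCOC)c2[n+](cc(cc2)-c2c(ccc(Cl)c2F)-n2nn[c:5](c2)[NH+:8](C)C)[O-])n(C)nnc1.[Cl-:6]`

The substrate carries a five-membered ring with three adjacent nitrogen atoms. C5 belongs to that ring and bears Cl6; its ring neighbours are one nitrogen and one carbon that carries a hydrogen. A ring nitrogen on the far side of that carbon bears a benzene ring with a fluorine and a second chlorine, and that second chlorine stays in place in the product. N8 of the dimethylamine bears two methyl groups and one hydrogen. In the product, C5-N8 is a new bond, C5-Cl6 is lost, N8 has its hydrogen and a formal positive charge, and Cl6 stands apart as chloride.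

The step is an attack by a neutral amine on a chlorine-bearing heteroaryl carbon.

So we have one saddle point to think about. How high is it? In which kind of energy do we quote it, and from which zero do we count? Let us fix a convention: gas-phase electronic energy is meant, counted from the separate molecules, where nothing else is named. The neural network potential OrbMol v2 produced both energies and geometries.

For this step the calculation finds a barrier that comes to 29.3 kcal/mol in electronic energy above the isolated molecules. The barrier belongs to one initial conformer.

Now the kind of energy. In the treatment of low modes after Grimme, each vibration's entropy lies between that of a harmonic oscillator and that of a free rotor, and the softer the vibration, the closer to the rotor, while zero-point energy and enthalpy stay harmonic. Free energy (Grimme's treatment of low modes, 1 atm and 298 K) instead of electronic energy lifts the barrier counted from the separated molecules by 14.4 kcal/mol. On the board we now write a barrier that comes to 43.7 kcal/mol in free energy above the separate molecules.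

Next, the zero of the count. Two molecules meet in this step. Do we count from them apart, or from the pair once they have formed a minimum of their own? From the complex of the two partners the electronic barrier is 4.9 kcal/mol higher than from the isolated molecules. Here the computation yields a barrier that comes to 34.2 kcal/mol in electronic energy above the two partners' complex. Beside it we write a barrier that comes to 36.6 kcal/mol in free energy above the partners' complex.

Where does the step lead? The calculation shows a reaction energy of -7.0 kcal/mol in electronic energy between the minima at either end, where the products lie together as an ion pair (a count that starts at the reactant complex). The potential mimics ωB97M-V in def2-TZVPD. The energy of the saddle point was lowered by three tenths of a kcal/mol, to agree with DFT on similar steps.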